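Start at the reactant end of the path, before any bond has begun to change. Two separate molecules stand there, and the whole step as drawn is `[CH:2]#[N+:9][NH-:3].C/[CH:6]=[CH:8]\CO>>C[C@@H:6]1[NH:3][N:9]=[CH:2][C@@H:8]1CO`. As drawn, from left to right, this step is a 1,3-dipolar cycloaddition of a nitrile imine to an alkene.

Note to self: go through the atoms one at a time. The nitrile imine is `[CH:2]#[N+:9][NH-:3]`, a chain of three heavy atoms with hydrogens as its only substituents. C2 is one end of the chain. It carries one hydrogen and is joined to N9 by a triple bond. N9 is the middle atom, with the formal plus charge and no hydrogen. N3 is the other end, with the formal minus charge and one hydrogen.

The second molecule is `C/[CH:6]=[CH:8]\CO`, an alkene that also carries an alcohol group. C6 and C8 are its two alkene carbons, and each has one hydrogen. C6 bears a methyl group. C8 bears a hydroxymethyl group. These two groups are drawn cis on the double bond. So each alkene carbon has one carbon substituent, while both reacting ends of the nitrile imine have a hydrogen and nothing else.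

Now the bookkeeping, straight from the two sides of the arrow. Two bonds form, C2-C8 and N3-C6. C2-N9 drops to a double bond. C8-C6 drops to a single bond. No bond breaks as drawn. Note which end goes where: the carbon end of the nitrile imine bonds to the alkene carbon with the hydroxymethyl group, and the nitrogen end bonds to the alkene carbon with the methyl group.

The product is `C[C@@H:6]1[NH:3][N:9]=[CH:2][C@@H:8]1CO`, a five-membered ring running C6, N3, N9, C2, C8 and back to C6. N3 keeps its hydrogen, and C2 keeps its hydrogen as well. C6 still has its methyl group and C8 its hydroxymethyl group, and as drawn both of these carbons are stereocentres. The formal charges of the nitrile imine are gone from this structure, which is neutral at every atom.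

Between these two ends lies the saddle point, where the reacting atoms C2, N9, N3, C6 and C8 form a ring of five atoms.

How far a bond has come means the share that it has made of its change in Wiberg bond order between the path's two ends; energies are electronic, at B3LYP-D3(BJ)/def2-SVP, in the gas phase, counted from the complex of the two partners. The barrier comes to 12.6 kcal/mol, the reaction energy to -53.5 kcal/mol. The saddle point has C2-C8 at 2.26 Å (bond order 0.29) and N3-C6 at 2.44 Å (bond order 0.21). On the mean the two forming bonds have come 25% of their way at the saddle point; the 273 steps of its class computed alike show a median of 23%, eight of ten between 19% and 26%: this step lies at the upper edge of that span, within a point of its end. These steps split at their median reaction energy, -56.0 kcal/mol: the more downhill half has its saddle points at a median of 22%, the other half at 25%: in this class the bonds have come less far at the saddle points of the more downhill steps; this step is of the less downhill half. Three classes, computed alike and ordered by their median reaction energies, each with that median and, behind it, the median of how far the bonds have come at its saddle points: this step's own class, 273 steps: -56.0 kcal/mol, 23%; 2,117 steps of the kind a Claisen-type [3,3]-sigmatropic rearrangement of an allyl vinyl or allyl aryl ether, sulfide or amine: -16.3 kcal/mol, 44%; 509 steps of the kind a Cope rearrangement: -2.0 kcal/mol, 49%. On a next step of this step's class allow for 4 points to either side of the class's median: eight of ten or more of its steps lie within that; less far the more downhill that next step is.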